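Start with what the forecaster could see, and what it could not. It had the drawn structures in front of it, the bonds that change, the level and the medium; it had no number of the calculation, and at this moment neither do you. Look at the step as drawn: `c1(ccccc1)-c1c(-c2ccccc2)c(c([nH]n1)=O)[C@:8]([O-:6])(OCC(F)(F)F)[NH+:5]1CCCC1.[nH:10]1cccc[c:1]1=[O:9]>>c1(-c2c(c([nH]nc2-c2ccccc2)=O)[C@@:8]([N:5]2CCCC2)(OCC(F)(F)F)[OH:6])ccccc1.c1[c:1]([OH:9])[n:10]ccc1`. The drawing shows a proton relay by way of 2-pyridone that turns a zwitterionic tetrahedral adduct into the neutral one.

What can you read off the structures? C8 carries O6, with a formal negative charge on that oxygen, and it carries the trifluoroethoxy group. C8 also bears N5, a ring nitrogen with H5 on it and a formal positive charge. In the pyridone, N10 bears H10 and C1 bears O9. On the right of the arrow, O6 bears the former H10, O9 bears the former H5, and both formal charges are gone. Which bonds change? O6-H10 forms and H5-O9 forms, while N5-H5 breaks and N10-H10 breaks.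

What would you make of that with no numbers to hand? The forecaster reasoned that the charges on O6 and N5 were very costly. It expected O6 to remain a very strong base despite the trifluoroethoxy group. The pyridone should lie tight against the adduct in the reactant, with N10-H10 stretched toward O6. The forecaster concluded that neutralising the charges would keep the barrier down.

And the two bonds that break? The forecaster pictured O6 as the driving base, so H10 should move first. The pyridone should then gain pyridonate character, and that should make O9 pull H5 from N5. The forecaster expected N10-H10 to carry the greater stretch at the transition state, and it expected N5-H5 to be stretched less, since the ammonium proton should come later.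

Now open the calculation. OrbMol v2 (a neural network potential) produced both energies and geometries. Keep one convention in mind for what comes: numbers mean gas-phase electronic energy, measured from the path's first minimum, save where noted; in that minimum the molecules form a single complex.

How high is the barrier, then? The step has a barrier that comes to 7.3 kcal/mol. The blind guess of 2.5 kcal/mol for the barrier ended up 4.8 kcal/mol too low. The step also carries a reaction energy of 2.4 kcal/mol from the first minimum to the last, with the products still together as one complex. One starting conformer lies behind the barrier.

What does the transition state look like? Take the two bonds that form. For the oxygen O6, the computation shows O6-H10 at 1.02 Å at the transition state, and the product has O6-H10 of length 0.99 Å at the product end of the path. For the oxygen O9, the computation finds an H5-O9 length of 1.35 Å at the saddle, and the product has H5-O9 at 1.00 Å in the path's last minimum.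

You will want bond orders as well, and the Wiberg bond orders stem from GFN2-xTB. The two new bonds carry a bond order of 0.73 for O6-H10 at the transition state and a bond order of 0.31 for H5-O9. O6-C8 and O9-C1 go down in computed order between reactant and product. The saddle point has a bond order of 1.05 for O6-C8 and a bond order of 1.33 for O9-C1.

Now the bonds that break. Their orders are a bond order of 0.56 for N5-H5 and a bond order of 0.13 for N10-H10.

What about their lengths? Take the bond to the ring nitrogen N5. The calculation shows an N5-H5 length of 1.03 Å at the reactant end of the path and N5-H5 at 1.17 Å in the transition state. The guess of 1.12 Å for N5-H5 lay 0.05 Å too short.

That leaves the pyridone's nitrogen N10. Here the calculation shows an N10-H10 length of 1.05 Å in the path's first minimum and N10-H10 at 1.66 Å at the transition state. The guess of 1.30 Å for N10-H10 lay 0.36 Å too short. The potential aims to copy ωB97M-V/def2-TZVPD. To match DFT on similar steps, the energy of the saddle point was lowered by three tenths of a kcal/mol.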